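Let us begin with the ring of atoms in which the bonds change, and put the reaction on the board: `CS(=O)(=O)[C:6]([CH:7]=[CH2:8])=[CH2:5].COCC[CH:3]=[O:4]>>COCC[C@H:3]1[CH2:5][C:6](S(C)(=O)=O)=[CH:7][CH2:8][O:4]1`. We walk around the labels: C3, O4, C8, C7, C6, C5, and back to C3. At the saddle point these reacting atoms form a ring of six atoms, and the transition state is exo.

On the left stand two molecules. One has a chain of four carbons, C5, C6, C7 and C8, with two carbon-carbon double bonds and the sulfonyl group on C6. The other is an aldehyde, with its C3-O4 double bond at the end of a methoxyethyl chain. On the right stands one molecule with a ring of six atoms as drawn, and O4 is in that ring. Reading the two sides against each other, we see that C5-C3 forms and C8-O4 closes the ring. C3-O4 drops to a single bond, C5-C6 drops to a single bond, C7-C8 drops to a single bond, and C6-C7 rises to a double bond. The sulfonyl group stays on C6.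

As drawn, from left to right, this step is a hetero-Diels-Alder reaction of a diene with a heterodienophile.

The saddle point and the minima on both sides were optimised at B3LYP-D3(BJ)/def2-SVP, and every other level we write up is a single point on those geometries. So we have three questions on the board. How high is the barrier at each level? How far does each level stand from the geometry's own level? And what does the reaction energy come to?

For the energies we fix one convention: what follows is electronic energy at B3LYP-D3(BJ)/def2-SVP in the gas phase, with each barrier counted from the separated molecules, wherever nothing else is named.

We go through the levels one functional after another, and one basis set after another. To begin, from B3LYP-D3(BJ)/def2-SVP to B3LYP/6-31G(d)//B3LYP-D3(BJ)/def2-SVP the barrier, counted from the separated molecules, rises by 7.7 kcal/mol; both barriers are in electronic energy in the gas phase. Next, from B3LYP-D3(BJ)/def2-SVP to B3LYP-D3(BJ)/6-31G(d)//B3LYP-D3(BJ)/def2-SVP the barrier, counted from the separated molecules, moves by 0.9 kcal/mol: the two values count as about the same; both barriers are in electronic energy in the gas phase. What do we find with a third basis set? Here, from B3LYP-D3(BJ)/def2-SVP to B3LYP-D3(BJ)/def2-TZVP//B3LYP-D3(BJ)/def2-SVP the barrier, counted from the separated molecules, rises by 3.5 kcal/mol; both barriers are in electronic energy in the gas phase. Two levels remain, each with a functional of its own. Taking the one, from B3LYP-D3(BJ)/def2-SVP to M06-2X/def2-TZVP//B3LYP-D3(BJ)/def2-SVP the barrier, counted from the separated molecules, rises by 6.3 kcal/mol; both barriers are in electronic energy in the gas phase. Taking the other, from B3LYP-D3(BJ)/def2-SVP to ωB97M-V/def2-TZVP//B3LYP-D3(BJ)/def2-SVP the barrier, counted from the separated molecules, rises by 6.2 kcal/mol; both barriers are in electronic energy in the gas phase.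

With these differences written up, we turn to the barriers themselves, in the same order and starting from the geometry's own level. For this saddle point, the barrier in electronic energy above the separated molecules in the gas phase, always with the saddle point and the minima on both sides as optimised at B3LYP-D3(BJ)/def2-SVP, comes to 20.4 kcal/mol at B3LYP-D3(BJ)/def2-SVP, 28.1 kcal/mol at B3LYP/6-31G(d), 19.5 kcal/mol at B3LYP-D3(BJ)/6-31G(d), 23.9 kcal/mol at B3LYP-D3(BJ)/def2-TZVP, 26.7 kcal/mol at M06-2X/def2-TZVP and 26.6 kcal/mol at ωB97M-V/def2-TZVP.

Now the reaction energies, taken through the levels in the same order. We start from a reaction energy of -31.5 kcal/mol between the separate, relaxed molecules of the two sides, in electronic energy at B3LYP-D3(BJ)/def2-SVP in the gas phase. Beneath it we write a reaction energy of -25.1 kcal/mol between the separate, relaxed molecules of the two sides, in electronic energy at B3LYP/6-31G(d)//B3LYP-D3(BJ)/def2-SVP in the gas phase. The next line carries a reaction energy of -31.2 kcal/mol between the separate, relaxed molecules of the two sides, in electronic energy at B3LYP-D3(BJ)/6-31G(d)//B3LYP-D3(BJ)/def2-SVP in the gas phase. Then comes a reaction energy of -24.4 kcal/mol between the separate, relaxed molecules of the two sides, in electronic energy at B3LYP-D3(BJ)/def2-TZVP//B3LYP-D3(BJ)/def2-SVP in the gas phase. The calculation adds a reaction energy of -31.3 kcal/mol between the separate, relaxed molecules of the two sides, in electronic energy at M06-2X/def2-TZVP//B3LYP-D3(BJ)/def2-SVP in the gas phase. The last line on the board holds a reaction energy of -31.5 kcal/mol between the separate, relaxed molecules of the two sides, in electronic energy at ωB97M-V/def2-TZVP//B3LYP-D3(BJ)/def2-SVP in the gas phase.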